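The question is how high the barrier of the step `C[N+:9](=[CH2:3])[CH2-:4].CO[C:1](C)=[CH2:8]>>CO[C@@:1]1(C)[CH2:4][N:9](C)[CH2:3][CH2:8]1` is, and which number that word stands for.

In the first molecule, N9 carries a methyl group and a formal positive charge. It is joined by a double bond to the methylene end C3 and by a single bond to the methylene end C4, which bears the formal negative charge. In the second molecule, C1 carries a methoxy group and a methyl group, and the double bond joins it to the bare methylene end C8. The step drawn here, read from left to right, is a 1,3-dipolar cycloaddition of an azomethine ylide to an alkene. The new bonds C3-C8 and C4-C1 form, while C3-N9 and C8-C1 each drop to a single bond. The product `CO[C@]1(C)CCN(C)C1` holds a five-membered ring. The transition state on this path is exo, with five reacting atoms in its ring. Endo and exo go by the alkene's methyl group here, and not by its ether group.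

The forecaster reasoned that a ylide with only a methyl group on N9 would be very reactive. The methoxy group on C1 should push electron density into the double bond and make the pairing mismatched, which should raise the barrier. The forecaster judged that the ylide's low resistance to bond formation would hold that barrier down. Over the whole step, trading one pi bond and the delocalised ylide for two carbon-carbon sigma bonds and a neutral amine should release much energy. It expected the substitution at C1 to temper this slightly.

For the numbers that follow, the level is ωB97M-V/def2-TZVP//B3LYP-D3(BJ)/def2-SVP in the gas phase, the energies are given in electronic energy and a barrier is counted from the separated molecules, unless something else is named. The calculation gives a barrier that comes to 6.7 kcal/mol in electronic energy above the separated molecules at ωB97M-V/def2-TZVP//B3LYP-D3(BJ)/def2-SVP in the gas phase. The blind forecast of 12.0 kcal/mol for the barrier in electronic energy above the separated molecules at ωB97M-V/def2-TZVP//B3LYP-D3(BJ)/def2-SVP in the gas phase turned out 5.3 kcal/mol too high.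

The next matter is the starting point of the count. The two partners also form a minimum at the reactant end of the path, and that zero yields a barrier that comes to 8.0 kcal/mol in electronic energy above the complex of the two partners at ωB97M-V/def2-TZVP//B3LYP-D3(BJ)/def2-SVP in the gas phase. The level of the geometries offers a direct view of the distance between the two starting points. Counted from the complex of the two partners the barrier in electronic energy at B3LYP-D3(BJ)/def2-SVP in the gas phase is 3.5 kcal/mol higher than counted from the separated molecules. One caution: in a basis of this size each partner borrows the other's basis functions once the two are close, which lowers the complex and the transition state by a few kcal/mol against the separated molecules (basis-set superposition).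

The level of theory comes next: the structures stay, and only the energy method changes. Level after level on the same structures (the saddle point and the minima on both sides, from B3LYP-D3(BJ)/def2-SVP), the barrier in electronic energy above the separated molecules in the gas phase reads 2.7 kcal/mol at B3LYP-D3(BJ)/def2-SVP, 6.7 kcal/mol at B3LYP-D3(BJ)/def2-TZVP, 2.1 kcal/mol at M06-2X/6-31G(d), 6.4 kcal/mol at ωB97X-D/6-311+G(d,p) and 6.7 kcal/mol at ωB97M-V/def2-TZVP. Taking the shifts one at a time, from B3LYP-D3(BJ)/def2-SVP to B3LYP-D3(BJ)/def2-TZVP//B3LYP-D3(BJ)/def2-SVP the barrier, counted from the separated molecules, rises by 4.0 kcal/mol; both barriers are in electronic energy in the gas phase. In the same comparison, from B3LYP-D3(BJ)/def2-SVP to ωB97X-D/6-311+G(d,p)//B3LYP-D3(BJ)/def2-SVP the barrier, counted from the separated molecules, rises by 3.7 kcal/mol; both barriers are in electronic energy in the gas phase. For the remaining pair, from B3LYP-D3(BJ)/def2-SVP to M06-2X/6-31G(d)//B3LYP-D3(BJ)/def2-SVP the barrier, counted from the separated molecules, moves by 0.6 kcal/mol: the two values count as about the same; both barriers are in electronic energy in the gas phase.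

What remains is where the step leads. The path ends with a reaction energy of -63.0 kcal/mol in electronic energy between the minima at the two ends of the path at ωB97M-V/def2-TZVP//B3LYP-D3(BJ)/def2-SVP in the gas phase. The geometry level has a reaction energy of -56.1 kcal/mol in electronic energy between the minima at the two ends of the path at B3LYP-D3(BJ)/def2-SVP in the gas phase. The separated species show a reaction energy of -67.7 kcal/mol in electronic energy between the separate, relaxed molecules of the two sides at ωB97M-V/def2-TZVP//B3LYP-D3(BJ)/def2-SVP in the gas phase. The blind forecast of -58.0 kcal/mol for the reaction energy in electronic energy between the separate, relaxed molecules of the two sides at ωB97M-V/def2-TZVP//B3LYP-D3(BJ)/def2-SVP in the gas phase turned out 9.7 kcal/mol too high.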